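Take the reaction as drawn and look at what the reacting atoms carry: `[CH2:8]=[S+:5][O-:2].c1ccc([C:4]#[CH:3])nc1>>c1ccc([C:4]2=[CH:3][O:2][S:5][CH2:8]2)nc1`. Start with the alkyne, `[CH:3]#[C:4]c1ccccn1`. C4 carries a pyridine ring, joined through the ring carbon that stands next to the ring nitrogen. That nitrogen is therefore two bonds away from C4. And C3? It carries one hydrogen and no other group, which makes this a terminal alkyne with the ring on its inner carbon. Now turn to the other partner, `[CH2:8]=[S+:5][O-:2]`. What does it bear? C8 is a methylene end with two hydrogens, S5 stands in the middle with a formal plus charge, and O2 is the other end with a formal minus charge. S5 and O2 bear no further group. You have a chain of three atoms from one partner and two alkyne carbons from the other. As drawn, from left to right, this step is a 1,3-dipolar cycloaddition of a sulfine (a thiocarbonyl oxide) to an alkyne.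

What has to happen, then? Two bonds form, and each joins one end of the chain to one alkyne carbon. Which end goes to which? Read it from the product, `[CH:3]1=[C:4](c2ccccn2)[CH2:8][S:5][O:2]1`. C8-C4 is a new bond, between the methylene carbon and the carbon with the pyridine ring. O2-C3 is the other new bond, between the oxygen and the carbon with the hydrogen. No bond breaks as drawn, and every atom of both partners is present in the product.

What else changes in the drawing? C8-S5, a double bond in the sulfine, drops to a single bond. C4-C3, a triple bond in the alkyne, is a double bond in the product. The formal charges on S5 and O2 are gone.

Now follow the product's ring round: C4, C3, O2, S5, C8, and back to C4. You count five atoms: three carbons, one oxygen and one sulfur. The pyridine ring stays on C4, a carbon of the ring's double bond. C3 keeps its hydrogen and is joined to O2, and C8 keeps its two hydrogens and stands between S5 and C4.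

So how far have the two new bonds come at the saddle point, where the reacting atoms form a ring of five atoms?

A bond's progress is the share made of its change in Wiberg bond order from end to end of the path; the energies, electronic, in the gas phase, at B3LYP-D3(BJ)/def2-SVP, count from the complex of the two partners. 18.7 kcal/mol up to the saddle point, -61.6 kcal/mol from end to end of the path. The saddle point has C8-C4 at 2.22 Å (bond order 0.34) and O2-C3 at 2.16 Å (bond order 0.31). At the saddle point the two forming bonds have come 30% of their way on the mean; its class, 405 steps computed alike, has a median of 30%, with eight of ten from 28% to 31%: this step lies at that median. Up to a reaction energy of -57.5 kcal/mol, their median, these steps make up the more downhill half, with saddle points at a median of 29%; the other half at 30%: within a point of each other: in this class the two halves do not part; this step is of the more downhill half. Its class beside two others computed alike, in the order of their median reaction energies; each gives that median and the median of how far the bonds have come at the saddle points: this step's own class, 405 steps: -57.5 kcal/mol, 30%; 53 steps of the kind a [2+2] cycloaddition of a ketene with an alkene to a cyclobutanone: -28.4 kcal/mol, 41%; 44 steps of the kind a loss of carbon dioxide from a 1,3,4-oxathiazol-2-one to a nitrile sulfide: +8.6 kcal/mol, 62%. A next step of this step's class has 2 points to allow for around the class's median: eight of ten or more of its steps keep within that. Oxidised sulfur needs a larger basis than def2-SVP. On the same geometries the more reliable ωB97M-V/def2-TZVP gives this step a barrier of 25.8 kcal/mol and a reaction energy of -50.3 kcal/mol. At ωB97M-V/def2-TZVP the median reaction energy for this step's class would be about -50 kcal/mol in place of -57.5 kcal/mol. At ωB97M-V/def2-TZVP the median reaction energy for the loss of carbon dioxide from a 1,3,4-oxathiazol-2-one to a nitrile sulfide would be about +18 kcal/mol in place of +8.6 kcal/mol.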